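The groups on the reacting atoms can be read straight off the drawing: `C#[C:8][NH:3][C:7](N)=[O:9]>>[H]/[N:3]=[C:7](\N)[O:9][C:8]#C`. In this step a carbon-oxygen bond forms, a carbon-nitrogen bond breaks, a carbon-nitrogen single bond becomes a double bond and a carbon-oxygen double bond becomes a single bond; the steps of its class, steps that start from one molecule, taken from two public data sets and computed anew, all share this pattern of bonds between the same elements. Of a structure only the changing bonds, and which of them have an atom in common, decide on membership; 10 non-hydrogen atoms is the largest member's size.

The reactant is a urea with an ethynyl group on one nitrogen. N3 bears that group through C8, the alkyne carbon next to it, and also one hydrogen. C7 is the carbonyl carbon: it is joined to N3, to O9 by a double bond, and to an amino group. C8 has a triple bond to the terminal alkyne carbon, which carries one hydrogen. N3 stands between the carbonyl carbon and the alkyne carbon, and both of its bonds to carbon are among those that change. O9 has no neighbour other than C7 in the reactant. The C8-O9 bond forms and the N3-C8 bond breaks. The N3-C7 bond rises to a double bond, and the C7-O9 bond drops to a single bond. At the saddle point N3, C7, O9 and C8 form a ring of four atoms. The product is an isourea, with the ethynyl group now on O9 and N3 left bearing its one hydrogen.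

B3LYP-D3(BJ)/def2-SVP, gas phase, for energies, geometries and harmonic frequencies alike; in this class one molecule passes through the saddle point, and both barriers count from the minimum at the reactant end of the path. At absolute zero the vibrations still hold energy, the zero-point energy; its change up to the saddle point corrects the electronic barrier. With zero-point energy the barrier of this step reads 64.0 kcal/mol, in electronic energy 66.0 kcal/mol: they differ by the correction, -2.0 kcal/mol. 111 of this class's steps give a median correction of -2.5 kcal/mol; their middle four fifths span -2.8 kcal/mol to -1.6 kcal/mol; the step told here lies inside that range. The rule to carry over: electronic barrier less 2.5 kcal/mol gives the barrier with zero-point energy, within 0.9 kcal/mol for at least four in five counted steps. Tried on this step: 66.0 kcal/mol with 2.5 kcal/mol taken off comes to 63.5 kcal/mol; the calculation gives 64.0 kcal/mol: 0.5 kcal/mol off, inside the margin.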